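Which groups sit on or next to the reacting atoms in `COC(OC)[C:1]1=[CH:9][CH2:3][N:5]=[N:2][CH2:4]1>>COC(OC)[C:1]([CH:9]=[CH2:3])=[CH2:4].[N:5]#[N:2]`? You find two methylene carbons, C3 and C4, each bonded to a ring nitrogen. Next to C4 stands C1, which carries a carbon bearing two methoxy groups and one hydrogen; next to C3 stands C9, which carries one hydrogen. As drawn, from left to right, this step is a retro-Diels-Alder loss of dinitrogen from a 3,6-dihydropyridazine to a diene. What does the ring look like? It has six members, C1, C9, C3, N5, N2 and C4, with one double bond between C1 and C9 and another between N2 and N5. Which bonds break? C3-N5 and C4-N2 break, and the ring opens. What becomes of the nitrogens? N2-N5 rises to a triple bond, and N2 and N5 leave as dinitrogen. And the carbons? C3-C9 rises to a double bond, C1-C4 rises to a double bond, and C9-C1 drops to a single bond. You are left with an open-chain diene that has C3 and C4 as its methylene ends. Every barrier here is an electronic energy at B3LYP-D3(BJ)/def2-SVP; nothing was optimised in a solvent model: the gas-phase geometries are kept, and the energy in such a model is computed on them as they are; every barrier is taken from the reactant at its lowest located minimum. In a conductor-like polarizable continuum model of acetonitrile this step's barrier is 12.2 kcal/mol; in the SMD (solvation model based on density) continuum model of acetonitrile it is 12.7 kcal/mol, and the shift is +0.5 kcal/mol. In the class as counted, 345 steps, the shift of the barrier has +0.7 kcal/mol as its median and +0.5 kcal/mol to +0.9 kcal/mol as the span of eight in ten; this step, itself counted, lies at the lower edge of that span. With a further step of the class in view, add 0.7 kcal/mol to its barrier in the conductor-like model of acetonitrile to estimate the one in the SMD model of acetonitrile, in most cases within 0.2 kcal/mol (so far does the span reach from its median); what the margin covers is the shift's spread among the counted steps, not a model's error. Worked through for this step, 12.2 kcal/mol plus 0.7 kcal/mol equals 12.9 kcal/mol, beside 12.7 kcal/mol computed in the SMD model of acetonitrile; the gap, 0.2 kcal/mol, lies inside the margin; without the 0.7 kcal/mol of the rule the gap is 0.5 kcal/mol.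

How often such an estimate holds was counted on some computed cases of the class; for further cases it may hold less often.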